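Look at what sits on the reacting atoms: `C[C:7]#[N+:5][CH2-:9].CC(C)/[CH:1]=[CH:3]\C>>CC(C)[C@@H:1]1[CH2:9][N:5]=[C:7](C)[C@@H:3]1C`. On the left you have the chain C7, N5, C9. C7 carries a methyl group, N5 carries the formal positive charge, and C9 is a methylene end with the formal negative charge. Now the alkene. C1 bears an isopropyl group, C3 bears a methyl group, and the two groups are drawn cis across the double bond.

What must change? Two bonds form, C7-C3 and C9-C1, while C3-C1 drops to a single bond and C7-N5 drops to a double bond. The product is a five-membered ring made of C1, C9, N5, C7 and C3, with a carbon-nitrogen double bond in it. Each of the three substituents stays on its own carbon. The step drawn here, read from left to right, is a 1,3-dipolar cycloaddition of a nitrile ylide to an alkene.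

So you have two open questions. How high is the barrier to this step? And how much does that number differ from one level to another? The saddle point and the minima on both sides were optimised at B3LYP-D3(BJ)/def2-SVP, and every other level you meet here is a single point on those structures. What follows is electronic energy at B3LYP-D3(BJ)/def2-SVP in the gas phase, with each barrier counted from the separated molecules, wherever nothing else is named.

For this step the calculation finds a barrier of 6.8 kcal/mol in electronic energy above the separated molecules at B3LYP-D3(BJ)/def2-SVP in the gas phase. Which values belong to the other two basis sets? One brings a barrier of 5.6 kcal/mol in electronic energy above the separated molecules at B3LYP-D3(BJ)/6-31G(d)//B3LYP-D3(BJ)/def2-SVP in the gas phase. The other brings a barrier of 8.9 kcal/mol in electronic energy above the separated molecules at B3LYP-D3(BJ)/def2-TZVP//B3LYP-D3(BJ)/def2-SVP in the gas phase. Three further functionals remain, each with that last basis set. The first assigns the step a barrier of 7.5 kcal/mol in electronic energy above the separated molecules at PBE0-D3(BJ)/def2-TZVP//B3LYP-D3(BJ)/def2-SVP in the gas phase. Next comes a barrier of 9.6 kcal/mol in electronic energy above the separated molecules at ωB97M-V/def2-TZVP//B3LYP-D3(BJ)/def2-SVP in the gas phase. The third assigns it a barrier of 10.7 kcal/mol in electronic energy above the separated molecules at ωB97X-D/def2-TZVP//B3LYP-D3(BJ)/def2-SVP in the gas phase.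

Now look at the far end of the path. What does the whole passage from the two molecules to the ring come to? The calculation gives a reaction energy that comes to -70.1 kcal/mol in electronic energy between the separate, relaxed molecules of the two sides at B3LYP-D3(BJ)/def2-SVP in the gas phase. The other two basis sets bring a reaction energy that comes to -73.6 kcal/mol in electronic energy between the separate, relaxed molecules of the two sides at B3LYP-D3(BJ)/6-31G(d)//B3LYP-D3(BJ)/def2-SVP in the gas phase and a reaction energy that comes to -65.1 kcal/mol in electronic energy between the separate, relaxed molecules of the two sides at B3LYP-D3(BJ)/def2-TZVP//B3LYP-D3(BJ)/def2-SVP in the gas phase. For the three further functionals you get a reaction energy that comes to -76.7 kcal/mol in electronic energy between the separate, relaxed molecules of the two sides at PBE0-D3(BJ)/def2-TZVP//B3LYP-D3(BJ)/def2-SVP in the gas phase, then a reaction energy that comes to -77.5 kcal/mol in electronic energy between the separate, relaxed molecules of the two sides at ωB97M-V/def2-TZVP//B3LYP-D3(BJ)/def2-SVP in the gas phase, and then a reaction energy that comes to -75.8 kcal/mol in electronic energy between the separate, relaxed molecules of the two sides at ωB97X-D/def2-TZVP//B3LYP-D3(BJ)/def2-SVP in the gas phase.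

Back to the barrier, then. How far does each level stand from the geometry's own? Take the basis sets again. Going from B3LYP-D3(BJ)/def2-SVP to B3LYP-D3(BJ)/6-31G(d)//B3LYP-D3(BJ)/def2-SVP, in electronic energy in the gas phase, lowers the barrier, counted from the separated molecules, by 1.2 kcal/mol. Going from B3LYP-D3(BJ)/def2-SVP to B3LYP-D3(BJ)/def2-TZVP//B3LYP-D3(BJ)/def2-SVP, in electronic energy in the gas phase, raises the barrier, counted from the separated molecules, by 2.1 kcal/mol. Then come the three further functionals, in the same sequence as before. Going from B3LYP-D3(BJ)/def2-SVP to PBE0-D3(BJ)/def2-TZVP//B3LYP-D3(BJ)/def2-SVP, in electronic energy in the gas phase, moves the barrier, counted from the separated molecules, by 0.7 kcal/mol: the two values count as about the same. Going from B3LYP-D3(BJ)/def2-SVP to ωB97M-V/def2-TZVP//B3LYP-D3(BJ)/def2-SVP, in electronic energy in the gas phase, raises the barrier, counted from the separated molecules, by 2.8 kcal/mol. Going from B3LYP-D3(BJ)/def2-SVP to ωB97X-D/def2-TZVP//B3LYP-D3(BJ)/def2-SVP, in electronic energy in the gas phase, raises the barrier, counted from the separated molecules, by 3.9 kcal/mol.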